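`C[S:2]Cc1c(F)c(F)c(F)c(F)c1F.[CH3:1][Br:7]`

Study notes on the sulfide and the methyl bromide. S2 carries a methyl group on one side and a methylene on the other, and that methylene is joined to a benzene ring with five fluorines on it. C1 is the methyl carbon of the other partner, with three hydrogens and Br7 on it. As drawn: `C[S:2]Cc1c(F)c(F)c(F)c(F)c1F.[CH3:1][Br:7]>>C[S@+:2](Cc1c(F)c(F)c(F)c(F)c1F)[CH3:1].[Br-:7]`. As drawn, from left to right, this step is a bimolecular alkylation of a sulfide by an alkyl halide to a sulfonium salt. Two bonds matter here: S2-C1 forms and C1-Br7 breaks. On the right-hand side S2 has three carbons on it and a positive charge, and Br7 stands alone as bromide.

What would one expect from these structures? The forecaster pictured S2 attacking C1 from the side opposite Br7. It reasoned that the two bond changes would be coupled. It thought that C1 would never be free as a cation or an anion, so the path should pass through one transition state in one stage. The forecaster argued that the five fluorines should pull electron density off S2 through the methylene, so S2 should be a poorer donor. The forecaster reasoned that making charge from neutral partners should cost energy. It expected the sulfur-carbon bond to be long and soft, so the transition state should be central. The forecaster expected C1-Br7 to stretch ahead of S2-C1 because a large polarizable bromide should leave readily. The forecaster judged the barrier from a weakened sulfur, a methyl carbon under attack and a polar medium that should ease the growing charges.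

Now for the path itself. Unless something else is named, an energy here is an electronic energy at B3LYP-D3(BJ)/ma-def2-SVP (with p functions on hydrogen) in a conductor-like polarizable continuum model of acetonitrile, and a barrier is counted from the complex of the two partners; the geometries were optimised in that medium too. The bond orders are of Wiberg's kind, in the IAO basis. The atoms to watch are S2, C1 and Br7. At 3% of the stretch of the path in which the bonds change the electronic energy at B3LYP-D3(BJ)/ma-def2-SVP (with p functions on hydrogen) in a conductor-like polarizable continuum model of acetonitrile is 4.9 kcal/mol above the complex of the two partners, with S2-C1 at 2.90 Å (bond order 0.05), C1-Br7 at 2.02 Å (0.93).

How many stages does the path have? The blind forecast that the path would run in one stage holds: the path runs in one stage.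

Where does the transition state lie? The transition state comes at 50% of the stretch of the path in which the bonds change. As for its position by bond order, the blind forecast that the transition state would be central holds: the two forming and breaking bonds have made 48% of their change in bond order at the transition state, on average: by that measure (under 40% early, over 60% late) it is central; where it lies on the way, in per cent of the stretch, is another measure.

Do S2-C1 and C1-Br7 change together or one after the other? The blind forecast that C1-Br7 would change before S2-C1 along the path stays open: the calculation does not settle it.

How high is the climb? The calculation gives a barrier of 21.7 kcal/mol in electronic energy above the complex of the two partners at ωB97M-V/def2-TZVP//B3LYP-D3(BJ)/ma-def2-SVP (with p functions on hydrogen) in a conductor-like polarizable continuum model of acetonitrile. The path itself has a barrier of 16.2 kcal/mol in electronic energy above the complex of the two partners at B3LYP-D3(BJ)/ma-def2-SVP (with p functions on hydrogen) in a conductor-like polarizable continuum model of acetonitrile. The blind forecast of 22.0 kcal/mol for the barrier in electronic energy above the complex of the two partners at B3LYP-D3(BJ)/ma-def2-SVP (with p functions on hydrogen) in a conductor-like polarizable continuum model of acetonitrile lies 5.8 kcal/mol over the calculated value.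

Back to S2, C1 and Br7 on the far side of the saddle point. At 76% of the stretch of the path in which the bonds change the electronic energy at B3LYP-D3(BJ)/ma-def2-SVP (with p functions on hydrogen) in a conductor-like polarizable continuum model of acetonitrile is 10.2 kcal/mol above the complex of the two partners, with S2-C1 at 2.13 Å (bond order 0.75), C1-Br7 at 2.73 Å (0.18). At 76% of that stretch the path is not yet at its end: the energy there lies 17.1 kcal/mol above the minimum at the product end of the path. Overall the step has a -6.9 kcal/mol reaction energy in electronic energy between the minima at the two ends of the path at B3LYP-D3(BJ)/ma-def2-SVP (with p functions on hydrogen) in a conductor-like polarizable continuum model of acetonitrile.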